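`c1ccc([N+:9](=[CH2:1])[O-:6])cc1.C/[CH:4]=[CH:5]\OC(F)(F)F`

Question: what does exchanging the trifluoromethoxy group on C5 for a trifluoromethyl group do to the addition of a nitrone to a cis alkene?

The reaction as drawn for the trifluoromethoxy member is `c1ccc([N+:9](=[CH2:1])[O-:6])cc1.C/[CH:4]=[CH:5]\OC(F)(F)F>>C[C@@H:4]1[O:6][N:9](c2ccccc2)[CH2:1][C@@H:5]1OC(F)(F)F`. The nitrone `[CH2:1]=[N+:9]([O-:6])c1ccccc1` carries a phenyl group on N9 and has C1 and O6 at its two ends. The alkene `C/[CH:4]=[CH:5]\OC(F)(F)F` carries a methyl group on C4 and the trifluoromethoxy group on C5. In the other member the alkene is `C/[CH:4]=[CH:5]\C(F)(F)F`, with the trifluoromethyl group on C5, and nothing else differs. The two new bonds are C1-C5 and O6-C4, so the varied group sits directly on an atom that gains a bond.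

The forecaster reasoned that C1 of the nitrone would seek an electrophilic alkene carbon, but was probably mistaken in this, since the nucleophilic end of a nitrone is the oxygen. It expected the barrier to fall as the alkene became electron-poor. It reasoned that the trifluoromethyl group would withdraw electron density from C5. The oxygen of the trifluoromethoxy group was thought to donate into the double bond, and the forecaster judged that the fluorines would only partly compensate. The forecaster concluded that the trifluoromethyl member would have the lower barrier. It also guessed a size for the gap between the two barriers.

Energies are given in electronic energy at ωB97M-V/def2-TZVP//B3LYP-D3(BJ)/def2-SVP in the gas phase and a barrier is counted from the separated molecules, unless something else is named. On the order of the two members, the blind forecast that the trifluoromethyl member would have the lower barrier holds: the barrier in electronic energy above the separated molecules at ωB97M-V/def2-TZVP//B3LYP-D3(BJ)/def2-SVP in the gas phase for the trifluoromethyl member, 5.2 kcal/mol, is lower than that for the trifluoromethoxy member, 9.4 kcal/mol. The blind forecast of 3.0 kcal/mol for the gap by which the trifluoromethyl member would lie below the other, both barriers taken in electronic energy above the separated molecules at ωB97M-V/def2-TZVP//B3LYP-D3(BJ)/def2-SVP in the gas phase, came out 1.2 kcal/mol too small, which counts as a hit.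

Set side by side, the barrier in electronic energy above the separated molecules at ωB97M-V/def2-TZVP//B3LYP-D3(BJ)/def2-SVP in the gas phase of the trifluoromethoxy member lies 4.2 kcal/mol above that of the trifluoromethyl member.

Now to the two transition states. Charges are IAO charges and bond orders are Wiberg bond orders in the IAO basis, at B3LYP-D3(BJ)/def2-SVP. The varied group stands on C5, the atom to look at next. At that carbon, the charge on C5 at the transition state of the trifluoromethyl member, -0.26 e, is more negative than that at the transition state of the trifluoromethoxy member, -0.02 e. Across the alkene bond, the charge on C4 at the transition state of the trifluoromethyl member, -0.03 e, is more positive than that at the transition state of the trifluoromethoxy member, -0.07 e.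

The forming bonds come next. C1-C5 and O6-C4 are about equally far along at the transition state of the trifluoromethyl member. For the evenness of the bond changes in the two members, the calculation has this: the synchronicity at the transition state of the trifluoromethyl member, 0.98, is larger than that at the transition state of the trifluoromethoxy member, 0.92. The two members are about the same in the mean share of their change in bond order that the two forming bonds have made, the charge on C1 and the charge on O6, all at the transition state. On the position along the path, the transition state is early in both members.

At the end of the step, the reaction energy in electronic energy between the separate, relaxed molecules of the two sides at ωB97M-V/def2-TZVP//B3LYP-D3(BJ)/def2-SVP in the gas phase for the trifluoromethoxy member, -40.3 kcal/mol, is higher than that for the trifluoromethyl member, -42.0 kcal/mol. Returning to the barriers, the barrier in electronic energy above the separated molecules at B3LYP-D3(BJ)/def2-SVP in the gas phase for the trifluoromethoxy member, 4.1 kcal/mol, is higher than that for the trifluoromethyl member, -1.0 kcal/mol.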